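`O=c1o[cH:6][cH:5][cH:2][c:3]1Cl.c1coc([C:8]#[CH:1])c1>>O=C1O[C@@H:6]2[CH:5]=[CH:2][C@@:3]1(Cl)[C:8](c1ccco1)=[CH:1]2`

`O=c1o[cH:6][cH:5][cH:2][c:3]1Cl.[CH:8]#[CH:1]>>O=C1O[C@@H:6]2[CH:5]=[CH:2][C@@:3]1(Cl)[CH:8]=[CH:1]2`

Taken from left to right as drawn, each of the two reactions is a Diels-Alder reaction of a 2-pyrone with an alkyne.

Both reactions start from the same molecule, a cyclic ester whose ring runs through the carbonyl carbon, the ring oxygen, C6, C5, C2 and C3, with chlorine on C3. Its partner on the left-hand side of the 2-furyl member is an alkyne whose C8 carries a furan ring, joined through the ring carbon next to the furan oxygen. In the hydrogen member the partner is ethyne, with a hydrogen atom on C8. The right-hand side of each reaction is a single molecule, a bridged bicyclic lactone that holds a six-membered ring made of carbon atoms alone. Two bonds form, the same in both members: C3-C8 and C6-C1. No connection between atoms is gone; what the drawing changes is the order of bonds already present. C3-C2 drops to a single bond, C5-C6 drops to a single bond, and C2-C5 rises to a double bond. C8-C1, triple on the left-hand side, is double on the right-hand side. The one group changed from member to member is this substituent on C8. On the left-hand side it stands on an alkyne carbon, directly on an atom whose bonds change. On the right-hand side it stands on that same atom, now an alkene carbon joined to C3 and C1.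

Gas phase and electronic energy are common to the four reaction energies; the four numbers rest on the structures optimised at B3LYP-D3(BJ)/def2-SVP; a reaction energy is, for both members, the difference between the separate, relaxed molecules of the two sides, left-hand side subtracted from right-hand side; lower means more negative or less positive, and a lower member is named only where the two differ by more than 1.0 kcal/mol.

The 2-furyl member has a reaction energy of -26.9 kcal/mol at B3LYP/def2-SVP, the hydrogen member one of -30.1 kcal/mol: a difference of 3.2 kcal/mol, and the hydrogen member lies lower.

The 2-furyl member's reaction energy at B3LYP-D3(BJ)/def2-SVP amounts to -36.6 kcal/mol, the hydrogen member's to -36.8 kcal/mol, 0.2 kcal/mol from each other: no lower member is named.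

The difference, the hydrogen member's reaction energy less the 2-furyl member's, is itself a reaction energy: that of a formal exchange, the hydrogen member's reaction run forwards and the 2-furyl member's run backwards.

The shifts from B3LYP/def2-SVP to B3LYP-D3(BJ)/def2-SVP are -9.7 kcal/mol (the 2-furyl member) and -6.7 kcal/mol (the hydrogen member); the difference reads -3.2 kcal/mol at B3LYP/def2-SVP and -0.2 kcal/mol at B3LYP-D3(BJ)/def2-SVP and so changes by 3.0 kcal/mol.

For this class the count runs over 550 pairs, which draw on 320 reactions: a pair's difference changes by a median of 1.2 kcal/mol, against 8.9 kcal/mol for a reaction energy alone, both as sizes; in eight pairs out of ten the change is 2.3 kcal/mol or less; a lower member can be named at B3LYP/def2-SVP in 433 pairs: at B3LYP-D3(BJ)/def2-SVP the same member is lower in 377, the other in 4, and the call is too close in 52; this pair is one of the pairs counted for the class.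

On a further pair from this class, estimate the difference at B3LYP-D3(BJ)/def2-SVP by the one at B3LYP/def2-SVP; eight times out of ten the two lie within 2.3 kcal/mol; in 377 of the 433 ranked pairs the lower member stays the same; a difference changes by 1.2 kcal/mol in the median, a reaction energy on its own shifts by 8.9 kcal/mol: at least twice as much; the accuracy of either level is not what these counts test.

Carried over unchanged, this pair's difference would be off by 3.0 kcal/mol, outside the 2.3 kcal/mol allowed; the hydrogen member lies lower at B3LYP/def2-SVP, while at B3LYP-D3(BJ)/def2-SVP no lower member can be named.

How often such an estimate holds was counted on some computed cases of the class; for further cases it may hold less often.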